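`C[C@@H:3]1[CH2:6][C:9](C(=O)C(F)(F)F)=[N:7]1`

On the left-hand structure, C3 carries a methyl group and C9 carries a carbonyl group that bears a trifluoromethyl group, while C6 is a methylene carbon with no substituent: `C[C@@H:3]1[CH2:6][C:9](C(=O)C(F)(F)F)=[N:7]1>>C/[CH:3]=[N:7]/[C:9](C(=O)C(F)(F)F)=[CH2:6]`. The reactant is a four-membered ring with one nitrogen in it. The product is an open chain. There, N7 links C3 and C9, and C6 has become a methylene end on C9. The methyl group and the carbonyl group stay where they were.

The step drawn here, read from left to right, is a four-electron ring opening of a 1-azetine.

What has to change? One bond breaks, C6-C3. C6-C9 rises to a double bond, N7-C3 rises to a double bond, and C9-N7 drops to a single bond. The drawing stops there and leaves several questions open. How long is C6-C3 at the transition state? What is the state of the other three bonds at that point? Does charge shift on the two carbons of the breaking bond? How high is the climb, and where does it end?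

Start with the length. The path begins with a C6-C3 distance of 1.56 Å at the reactant end of the path and then passes through a C6-C3 distance of 2.10 Å at the transition state. Charges are IAO charges and bond orders are Wiberg bond orders in the IAO basis, at B3LYP-D3(BJ)/def2-SVP. How far has the breaking bond gone by then? In the calculation, C6-C3 has covered 45% of the way to its product bond order at the transition state, with a bond order of 0.57 for C6-C3. The three remaining bonds show a bond order of 1.30 for C6-C9, a bond order of 1.32 for N7-C3 and a bond order of 1.52 for C9-N7.

What of the charges on the two carbons? The path opens with a charge of -0.29 e on C6 at the reactant end of the path and comes to a charge of -0.32 e on C6 at the transition state. The other carbon starts with a charge of 0.03 e on C3 at the reactant end of the path and comes to a charge of 0.07 e on C3 at the transition state.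

Where does this saddle point lie between the two ends, and is anything hidden along the way? This is a central transition state, and the path runs in one stage.

Only the energy is still missing. Energies are given in free energy (harmonic, 1 atm) at ωB97M-V/def2-TZVP//B3LYP-D3(BJ)/def2-SVP in the gas phase, unless something else is named, and a barrier is counted from the reactant at its lowest located minimum. What does the climb cost? The calculation arrives at a barrier in free energy (harmonic, 1 atm) above the reactant at its lowest located minimum at ωB97M-V/def2-TZVP//B3LYP-D3(BJ)/def2-SVP in the gas phase that comes to 30.6 kcal/mol. And where does the step finish? It closes with a reaction energy in free energy (harmonic, 1 atm) between the separate, relaxed molecules of the two sides at ωB97M-V/def2-TZVP//B3LYP-D3(BJ)/def2-SVP in the gas phase that comes to -7.0 kcal/mol.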